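Look at the step on the board with me: `C=C[O-:1].C[C:3](=[CH2:7])[CH:6]=[O:4]>>C=C[O:1][CH2:7]/[C:3](C)=[CH:6]/[O-:4]`. The forecaster's first thought on these structures was that the negative charge of the anion should be shared between O1 and the terminal carbon of its vinyl group.

Before we follow that thought any further, read the drawing with care. The step drawn here, read from left to right, is a conjugate addition to an unsaturated carbonyl compound. Partner A is `C=C[O-:1]`, which bears O1, and partner B is `[CH2:7]=[C:3](C)[CH:6]=[O:4]`, which bears C3, O4, C6 and C7. In partner A the formal charge stands on O1. In partner B, C7 is the terminal methylene carbon, double-bonded to C3. C3 also carries a methyl group and C6. C6 is the aldehyde carbon, double-bonded to O4. What do you find on the right-hand side? O1 is joined to C7, C3 and C6 are double-bonded, and the formal charge stands on O4. So O1-C7 forms. C7-C3 drops to a single bond, C3-C6 rises to a double bond, and C6-O4 drops to a single bond. The carbon-carbon double bond of partner A is drawn alike on both sides.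

Now go back to the forecaster, who has only this drawing. How high should the barrier be? The forecaster reasoned that attack through O1 would cost some of the delocalization. O1 would then be a less aggressive attacker than a simple alkoxide, the forecaster thought. The forecaster expected the aldehyde group to pull electron density out of the double bond and make C7 the natural site of attack. The methyl group on C3 should raise the barrier slightly. The forecaster assumed that the charge would merely be relocated from one oxygen to another. The solvent should then treat the reactants and the transition state roughly alike. The forecaster inferred a figure for the barrier from the balance of these effects.

And the look of the transition state? The forecaster reasoned that the step would trade a carbon-carbon pi bond for a carbon-oxygen sigma bond and keep the charge delocalized. The forecaster concluded that the transition state should be central with O1-C7 still long.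

Now open the calculation. You need the ground rules before any energy: unless something else is named, an energy here is an electronic energy at ωB97M-V/def2-TZVP on geometries from B3LYP-D3(BJ)/ma-def2-SVP (with p functions on hydrogen) in a conductor-like polarizable continuum model of dimethyl sulfoxide, and a barrier is counted from the separated molecules; the geometries were optimised in that medium too.

How high is the climb, then? The geometry method on its own offers a barrier in electronic energy above the separated molecules at B3LYP-D3(BJ)/ma-def2-SVP (with p functions on hydrogen) in a conductor-like polarizable continuum model of dimethyl sulfoxide that comes to 3.0 kcal/mol. The energies of our convention yield a barrier in electronic energy above the separated molecules at ωB97M-V/def2-TZVP//B3LYP-D3(BJ)/ma-def2-SVP (with p functions on hydrogen) in a conductor-like polarizable continuum model of dimethyl sulfoxide that comes to 4.3 kcal/mol. The blind forecast of 14.0 kcal/mol for the barrier in electronic energy above the separated molecules at ωB97M-V/def2-TZVP//B3LYP-D3(BJ)/ma-def2-SVP (with p functions on hydrogen) in a conductor-like polarizable continuum model of dimethyl sulfoxide came out 9.7 kcal/mol too high.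

What goes into that climb? Pull the transition state apart into its two partners and look at each one. The electronic distortion energy of partner A at B3LYP-D3(BJ)/ma-def2-SVP (with p functions on hydrogen) in a conductor-like polarizable continuum model of dimethyl sulfoxide, 0.6 kcal/mol, is smaller than that of partner B, 10.0 kcal/mol. The 0.6 kcal/mol of electronic energy to distort partner A, the 10.0 kcal/mol of electronic energy to distort partner B and the electronic interaction energy of -7.6 kcal/mol between them add up to the barrier of 3.0 kcal/mol in electronic energy above the separated molecules at B3LYP-D3(BJ)/ma-def2-SVP (with p functions on hydrogen) in a conductor-like polarizable continuum model of dimethyl sulfoxide.

And how does the step end? Between the two sides the calculation places a -3.5 kcal/mol reaction energy in electronic energy between the separate, relaxed molecules of the two sides at ωB97M-V/def2-TZVP//B3LYP-D3(BJ)/ma-def2-SVP (with p functions on hydrogen) in a conductor-like polarizable continuum model of dimethyl sulfoxide.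

Now turn to the transition state itself, the point where you want to see the atoms. It carries a single imaginary frequency of 268i cm-1. The optimised structure has an O1-C7 distance of 1.88 Å at the transition state. The forecast of 2.05 Å for O1-C7 came out 0.17 Å too long. For the finished bond, the path ends with an O1-C7 distance of 1.49 Å at the product end of the path.

One more convention comes in here: charges are IAO charges and bond orders are Wiberg bond orders in the IAO basis, at B3LYP-D3(BJ)/ma-def2-SVP (with p functions on hydrogen). How much charge has crossed between the partners? Partner A has given up 0.39 e of charge at the transition state, and partner B has taken up 0.39 e of charge at the transition state.

Where do the bonds stand? The new bond shows a bond order of 0.45 for O1-C7 at the transition state, and O1-C7 stands at 54% of its change in bond order. The three bonds of the chain from C7 to O4 show a bond order of 1.38 for C7-C3, a bond order of 1.32 for C3-C6 and a bond order of 1.54 for C6-O4. The blind forecast that the transition state would be central holds: this is a central transition state.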